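The forecaster had the drawn structures, the list of bonds that change, the method and the medium. It had no geometry of the saddle point, no energy and no bond order. The starting material is `C=[CH:8][C:9](=O)[O:4][CH:6]=O`, a mixed anhydride in which O4 joins the carbonyl carbon C9 to the formyl carbon C6, and in which C9 also carries the vinylic carbon C8. The products are `O=[C:9]=[O:4]` and `C=[CH:8][CH:6]=O`.

What must happen can be read from the drawings. C6-C8 forms. C9-C8 breaks, and C6-O4 breaks. The formyl carbon thus moves from the oxygen to the vinylic carbon, and C9 leaves with O4 and its other oxygen as carbon dioxide. The reacting atoms C8, C9, O4 and C6 make a ring of four atoms at the transition state.

How high would the barrier be? The forecaster reasoned that a rearrangement through four centres would be awkward in its orbitals, and it thought that the bonding and antibonding combinations along the migration would overlap poorly. It expected the barrier to stay high even though the products should be very stable. The forecaster thought that the vinyl group would spread out the character building up at C8 and would ease the climb somewhat. It also reasoned that the carbonyl group on C6 would help that carbon to accept the new bond. To the forecaster these helps would be mild ones, and the four-centre arrangement should decide the height.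

What would the saddle point look like? The forecaster argued that a four-centre process should have both partial carbon-carbon bonds at like, moderately stretched lengths. It expected the breaking bond to be partly stretched but not yet gone, and it guessed the forming bond to be a little the shorter of the two. The forecaster concluded that the transition state would be central.

Now the calculation, beginning with the geometry. The optimised saddle point has a single imaginary frequency of 706i cm-1, and in it the new bond appears as a C6-C8 distance of 1.80 Å at the transition state, on its way to a C6-C8 distance of 1.48 Å at the product end of the path. The blind forecast of 1.95 Å for C6-C8 at the transition state was 0.15 Å too long, which counts as a hit.

The next question is the bond that ties the vinylic carbon to the departing carbon dioxide. It starts from a C9-C8 distance of 1.48 Å at the reactant end of the path and reaches a C9-C8 distance of 1.71 Å at the transition state. On this length, the forecast of 2.05 Å for C9-C8 was 0.34 Å too long. Set side by side, C6-C8 at the transition state, 1.80 Å, is longer than C9-C8, 1.71 Å. The guess that the forming bond would be the shorter does not hold.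

The third bond of the ring had no length in the forecast. In the computed structures it goes from a C6-O4 distance of 1.37 Å at the reactant end of the path to a C6-O4 distance of 1.86 Å at the transition state.

How high is the climb? A convention comes before the number: unless something else is named, an energy here is an electronic energy at ωB97M-V/def2-TZVP on geometries from B3LYP-D3(BJ)/def2-SVP in the gas phase, and a barrier is counted from the minimum at the reactant end of the path. The step has a reaction energy of -10.2 kcal/mol in electronic energy between the minima at the two ends of the path at ωB97M-V/def2-TZVP//B3LYP-D3(BJ)/def2-SVP in the gas phase. To get there the molecule has to pass a barrier of 62.8 kcal/mol in electronic energy above the minimum at the reactant end of the path at ωB97M-V/def2-TZVP//B3LYP-D3(BJ)/def2-SVP in the gas phase. The blind forecast of 57.0 kcal/mol for the barrier in electronic energy above the minimum at the reactant end of the path at ωB97M-V/def2-TZVP//B3LYP-D3(BJ)/def2-SVP in the gas phase was 5.8 kcal/mol too low.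

How far have the bonds come at the top? For what follows, the charges are IAO charges and the bond orders are of Wiberg's kind, in the IAO basis, at B3LYP-D3(BJ)/def2-SVP. For the new bond, C6-C8 stands at 51% of its change in bond order at the transition state. Of the two bonds that break, C9-C8 stands at 40% of its change in bond order, and C6-O4 stands at 63% of its change in bond order. Over the whole ring, the three forming and breaking bonds have made 51% of their change in bond order on average, and along the path the bonds change in one stage. As to where the saddle point lies on the path, the blind forecast that the transition state would be central holds: the saddle point is central.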